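Two bonds have to be made in `C[C:10](=[O:5])[C:2](C1OCCO1)=[C:4]=[O:1].C[C:6]#[CH:8]>>C[c:10]1[o:5][c:6](C)[cH:8][c:4](=[O:1])[c:2]1C1OCCO1`: O5-C6 and C4-C8. None has to be broken outright, yet the skeleton around them has to reorganise. O5, the ketone oxygen, has to bond to C6, the alkyne carbon with the methyl group. C4, the central ketene carbon, has to bond to C8, the alkyne carbon with the hydrogen. O5-C10 drops to a single bond, C10-C2 rises to a double bond, and C2-C4 drops to a single bond. C6-C8 goes from triple to double. The product carries a six-membered ring with one oxygen in it, and the five-membered ring with its two oxygens stays untouched.

The step drawn here, read from left to right, is a [4+2] cycloaddition of an alpha-oxoketene with an alkyne to a 4H-pyran-4-one.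

Two partners come together here and leave as one molecule. How high is the barrier to that? And when a colleague quotes "the barrier", what kind of energy is meant, and counted from where? One and the same saddle point answers to several numbers.

To fix the ground, energies are given in electronic energy at ωB97M-V/def2-TZVP//B3LYP-D3(BJ)/def2-SVP in the gas phase, unless something else is named, and a barrier is counted from the separated molecules. The calculation gives a 21.3 kcal/mol barrier in electronic energy above the separated molecules at ωB97M-V/def2-TZVP//B3LYP-D3(BJ)/def2-SVP in the gas phase. Next in line stands a 22.2 kcal/mol barrier in electronic energy with zero-point energy above the separated molecules at ωB97M-V/def2-TZVP//B3LYP-D3(BJ)/def2-SVP in the gas phase.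

The enthalpy of activation is the heat content of the saddle point minus that of the starting point, with vibrations and thermal motion included. For this step it comes out as a 21.5 kcal/mol barrier in enthalpy above the separated molecules at ωB97M-V/def2-TZVP//B3LYP-D3(BJ)/def2-SVP in the gas phase.

With free energy comes a 33.8 kcal/mol barrier in free energy (harmonic, 1 atm) above the separated molecules at ωB97M-V/def2-TZVP//B3LYP-D3(BJ)/def2-SVP in the gas phase. Low modes can be handled another way, and that treatment brings a 34.2 kcal/mol barrier in free energy (low modes after Grimme, 1 atm) above the separated molecules at ωB97M-V/def2-TZVP//B3LYP-D3(BJ)/def2-SVP in the gas phase. The standard state is the last setting to change: the harmonic treatment then gives a 31.9 kcal/mol barrier in free energy (harmonic, 1 M) above the separated molecules at ωB97M-V/def2-TZVP//B3LYP-D3(BJ)/def2-SVP in the gas phase, and the other treatment gives a 32.3 kcal/mol barrier in free energy (low modes after Grimme, 1 M) above the separated molecules at ωB97M-V/def2-TZVP//B3LYP-D3(BJ)/def2-SVP in the gas phase.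

All of these count from the separated molecules. The two partners also form a complex at the reactant end of the path, and that minimum is a starting point of its own. From that complex the step has a 26.4 kcal/mol barrier in electronic energy above the complex of the two partners at ωB97M-V/def2-TZVP//B3LYP-D3(BJ)/def2-SVP in the gas phase. Counted in free energy from the same zero, the step has a 28.8 kcal/mol barrier in free energy (harmonic, 1 atm) above the complex of the two partners at ωB97M-V/def2-TZVP//B3LYP-D3(BJ)/def2-SVP in the gas phase. With the other treatment of low modes it has a 27.9 kcal/mol barrier in free energy (low modes after Grimme, 1 atm) above the complex of the two partners at ωB97M-V/def2-TZVP//B3LYP-D3(BJ)/def2-SVP in the gas phase.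

How far apart do the two zeros lie? Counted from the complex of the two partners the barrier in electronic energy at B3LYP-D3(BJ)/def2-SVP in the gas phase is 6.8 kcal/mol higher than counted from the separated molecules. Keep basis-set superposition in mind: with a double-zeta basis, partners that sit close use each other's basis functions, so the complex and the saddle point both come out a few kcal/mol too low relative to the separated molecules.

Where does the step lead? The step has a reaction energy of -55.8 kcal/mol in electronic energy between the minima at the two ends of the path at B3LYP-D3(BJ)/def2-SVP in the gas phase. It has a reaction energy of -51.4 kcal/mol in electronic energy between the minima at the two ends of the path at ωB97M-V/def2-TZVP//B3LYP-D3(BJ)/def2-SVP in the gas phase.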